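Look at the reactant `[CH2:10]=[CH:12][CH2:6][O:5][c:3]1[cH:13][cH:1][cH:4][cH:9][c:7]1OC` before anything else. You see a benzene ring with two oxygen substituents on neighbouring ring carbons. C3 carries the allyl ether oxygen O5, and C7 next to it carries a methoxy group. The allyl chain runs from O5 through C6 and C12 out to C10.

What has to happen to reach `[CH2:6]=[CH:12][CH2:10][C@@:7]1(OC)[CH:9]=[CH:4][CH:1]=[CH:13][C:3]1=[O:5]`? The bond O5-C6 breaks, and C7-C10 forms as a new bond at the ring carbon that bears the methoxy group. C3-O5 rises to a double bond, C6-C12 rises to a double bond, and C12-C10 drops to a single bond. In the product C7 has four substituents and no hydrogen. The transition state studied here has the boat shape.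

How high would you put the climb with only the drawings in hand? The forecaster reasoned that the ring must give up part of its special stabilization on the way to the saddle point, so that the barrier should lie above that of a simple allyl vinyl ether. It also expected the boat shape to cost extra against a chair. The forecaster thought that the methoxy group would help bond formation a little and hinder it a little, and that the two effects should roughly cancel. For the reaction energy, the forecaster argued that the new carbonyl group would win back part of what the ring gives up, so the step should end somewhat above its start.

Now you need a convention for the energies: barriers are counted from the reactant at its lowest located minimum; unless something else is named they are given in electronic energy, in the gas phase, at ωB97M-V/def2-TZVP//B3LYP-D3(BJ)/def2-SVP. In that convention the saddle point has a barrier in electronic energy above the reactant at its lowest located minimum at ωB97M-V/def2-TZVP//B3LYP-D3(BJ)/def2-SVP in the gas phase that comes to 43.5 kcal/mol. The blind forecast of 37.0 kcal/mol for the barrier in electronic energy above the reactant at its lowest located minimum at ωB97M-V/def2-TZVP//B3LYP-D3(BJ)/def2-SVP in the gas phase lies 6.5 kcal/mol under the calculated value. The product side comes with a reaction energy of 11.0 kcal/mol in electronic energy between the separate, relaxed molecules of the two sides at ωB97M-V/def2-TZVP//B3LYP-D3(BJ)/def2-SVP in the gas phase. On this second quantity, the blind forecast of 7.0 kcal/mol for the reaction energy in electronic energy between the separate, relaxed molecules of the two sides at ωB97M-V/def2-TZVP//B3LYP-D3(BJ)/def2-SVP in the gas phase lies 4.0 kcal/mol under the calculated value.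

Is that one barrier the only number you can quote for this saddle point? Change the level and see: keeping the structures of the saddle point and of the minima on both sides as B3LYP-D3(BJ)/def2-SVP gave them, the barrier in electronic energy above the reactant at its lowest located minimum in the gas phase is 36.2 kcal/mol at B3LYP-D3(BJ)/def2-SVP, 39.8 kcal/mol at B3LYP/6-31G(d), 41.5 kcal/mol at ωB97X-D/6-311+G(d,p), 44.8 kcal/mol at ωB97X-D/def2-SVP and 43.5 kcal/mol at ωB97M-V/def2-TZVP. Set against the geometry's own level, going from B3LYP-D3(BJ)/def2-SVP to B3LYP/6-31G(d)//B3LYP-D3(BJ)/def2-SVP, in electronic energy in the gas phase, raises the barrier, counted from the reactant at its lowest located minimum, by 3.5 kcal/mol. Next, going from B3LYP-D3(BJ)/def2-SVP to ωB97X-D/6-311+G(d,p)//B3LYP-D3(BJ)/def2-SVP, in electronic energy in the gas phase, raises the barrier, counted from the reactant at its lowest located minimum, by 5.2 kcal/mol. With the other basis set, going from B3LYP-D3(BJ)/def2-SVP to ωB97X-D/def2-SVP//B3LYP-D3(BJ)/def2-SVP, in electronic energy in the gas phase, raises the barrier, counted from the reactant at its lowest located minimum, by 8.6 kcal/mol.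

What does a surrounding medium do? For toluene, going from the gas phase to a conductor-like polarizable continuum model of toluene at B3LYP-D3(BJ)/def2-SVP, in electronic energy, moves the barrier, counted from the reactant at its lowest located minimum, by 0.2 kcal/mol, which counts as about the same, and going from the gas phase to the SMD (solvation model based on density) continuum model of toluene at B3LYP-D3(BJ)/def2-SVP, in electronic energy, moves the barrier, counted from the reactant at its lowest located minimum, by 0.4 kcal/mol, which counts as about the same. For acetonitrile, going from the gas phase to a conductor-like polarizable continuum model of acetonitrile at B3LYP-D3(BJ)/def2-SVP, in electronic energy, moves the barrier, counted from the reactant at its lowest located minimum, by 0.4 kcal/mol, which counts as about the same. Finally, going from the gas phase to the SMD (solvation model based on density) continuum model of acetonitrile at B3LYP-D3(BJ)/def2-SVP, in electronic energy, raises the barrier, counted from the reactant at its lowest located minimum, by 1.1 kcal/mol.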